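`Cn1cc[n:6]c1.C#C[CH2:8][Br:1]`

On the left of the arrow stand two molecules. One is a five-membered ring of three carbons and two nitrogens. A methyl group sits on one nitrogen, and the other nitrogen, N6, carries no substituent; one ring carbon lies between the two nitrogens. The other molecule is a three-carbon chain. Its methylene carbon, C8, bears Br1 on one side and the carbon-carbon triple bond on the other, and two hydrogens complete it.

The reaction as drawn is `Cn1cc[n:6]c1.C#C[CH2:8][Br:1]>>C#C[CH2:8][n+:6]1ccn(C)c1.[Br-:1]`. Two bonds change: N6-C8 forms and C8-Br1 breaks. On the right, N6 bears a formal positive charge and Br1 stands alone as a bromide ion with a formal negative charge. The methyl group and the triple bond look the same on both sides of the arrow.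

As drawn, from left to right, this step is a Menshutkin-type alkylation of an azine or azole at nitrogen by an alkyl halide.

What the structures leave open is the energy along the way and the place of the transition state on it. Energies and bond orders now come in. The setting, unless another is named: electronic energy, B3LYP-D3(BJ)/ma-def2-SVP (with p functions on hydrogen), a conductor-like polarizable continuum model of acetonitrile, with a barrier measured from the complex of the two partners; the geometries were optimised in that medium too. The bond orders are of Wiberg's kind, in the IAO basis.

The atoms to look at are N6, C8 and Br1, with C8 as the carbon between the two changing bonds. 2% of the way along the stretch of the path in which the bonds change, the electronic energy at B3LYP-D3(BJ)/ma-def2-SVP (with p functions on hydrogen) in a conductor-like polarizable continuum model of acetonitrile lies 3.4 kcal/mol above the complex of the two partners; N6-C8 measures 2.64 Å (bond order 0.04), C8-Br1 measures 2.07 Å (0.87).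

With N6-C8 forming and C8-Br1 breaking, where does the transition state lie? The transition state lies at 42% of the stretch of the path in which the bonds change.

How high is the barrier for N6 to bond to C8? The calculation finds an 11.0 kcal/mol barrier at B3LYP-D3(BJ)/ma-def2-SVP (with p functions on hydrogen) in a conductor-like polarizable continuum model of acetonitrile, in electronic energy, above the complex of the two partners. Beside it stands a 17.5 kcal/mol barrier at ωB97M-V/def2-TZVP//B3LYP-D3(BJ)/ma-def2-SVP (with p functions on hydrogen) in a conductor-like polarizable continuum model of acetonitrile, in electronic energy, above the complex of the two partners.

How far have N6-C8 and C8-Br1 come at the transition state, counted as a pair? At the transition state the two forming and breaking bonds stand, on average, at 39% of their change in bond order; under 40% counts as early and over 60% as late, so it is early; the per cent of the stretch measures something else, the place on the way. Along the path the bonds change in one stage.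

Now look again at the contact between N6 and C8, and at C8-Br1. 74% of the way along the stretch of the path in which the bonds change, the electronic energy at B3LYP-D3(BJ)/ma-def2-SVP (with p functions on hydrogen) in a conductor-like polarizable continuum model of acetonitrile lies 1.3 kcal/mol above the complex of the two partners; N6-C8 measures 1.88 Å (bond order 0.65), C8-Br1 measures 2.81 Å (0.13). At 74% of that stretch the path is not yet at its end: the energy there lies 29.9 kcal/mol above the minimum at the product end of the path. The step as a whole comes out with a -28.6 kcal/mol reaction energy at B3LYP-D3(BJ)/ma-def2-SVP (with p functions on hydrogen) in a conductor-like polarizable continuum model of acetonitrile, in electronic energy, between the minima at the two ends of the path.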